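Take nothing on trust here, starting with the reactant end of the path, where every bond is still as drawn. The reactant is `C[C:3]1([CH3:1])CN[C:5]1=O`, a ring of four atoms: C3, a methylene carbon, the nitrogen and the carbonyl carbon C5. C3 carries two methyl groups, and one of them is C1 with its hydrogen H1. The product is `C[C:3](CN[CH:5]=O)=[CH2:1]`, an open chain in which C5 bears the former H1 and C1 has become a terminal methylene carbon.

What has to happen to get from one drawing to the other? C1-H1 breaks. C5-H1 forms. C3-C5 breaks, and the ring opens with it. C3-C1 rises to a double bond. The reacting atoms C1, H1, C5 and C3 form a ring of four atoms at the transition state.

The drawings say what changes and nothing about how. Three things remain open. How high is the barrier? Where on the path does the transition state lie? Do the bonds change in one go or in separate phases?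

Before any figure is allowed in, its meaning must be fixed. On the energies: what follows is electronic energy at B3LYP-D3(BJ)/def2-SVP in the gas phase wherever nothing else is named, with each barrier counted from the minimum at the reactant end of the path. On the bonds: by bond order is meant the Wiberg bond order in the IAO basis, by charge the IAO charge.

Now walk along the path. The thing to watch on the way up is the hydrogen H1: how close has it come to C5, and how firmly does C1 still hold it? Beside it stands the ring bond C3-C5, whose length tells whether the ring is still closed. In the calculation, 23% into the stretch of the path in which the bonds change, the electronic energy at B3LYP-D3(BJ)/def2-SVP in the gas phase stands at 65.4 kcal/mol above the minimum at the reactant end of the path; C5-H1 is 1.69 Å long (bond order 0.08), C1-H1 is 1.13 Å long (0.85), C3-C5 is 1.77 Å long (0.72).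

What comes next is the top, and a sceptic wants its position pinned down rather than assumed. As computed, the transition state lies at 51% of the stretch of the path in which the bonds change. On the same question, judged by how far the bond changes have come, the transition state is central.

How high is it there? The path itself shows a barrier in electronic energy above the minimum at the reactant end of the path at B3LYP-D3(BJ)/def2-SVP in the gas phase that comes to 96.4 kcal/mol. One number from one method is thin evidence, and a second method on the same geometry yields a barrier in electronic energy above the minimum at the reactant end of the path at ωB97M-V/def2-TZVP//B3LYP-D3(BJ)/def2-SVP in the gas phase that comes to 98.2 kcal/mol.

Then the question of phases. For each bond one can ask where on the stretch it passes the midpoint of its own change. For the hydrogen's two bonds, C1-H1 reaches half of its change at 46% of the stretch of the path in which the bonds change, and C5-H1 reaches half of its change at 50% of that stretch. For the ring bond, C3-C5 reaches half of its change at 52% of that stretch. As to the overall shape, along the path the bonds change in one stage.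

What is left to check is the far side of the top. Has H1 arrived on C5? Has C1 let it go? And how wide is the gap between C3 and C5, now that the chain of the product is taking form? Near the product end, 96% into the stretch of the path in which the bonds change, the electronic energy at B3LYP-D3(BJ)/def2-SVP in the gas phase stands at 58.8 kcal/mol above the minimum at the reactant end of the path; C5-H1 is 1.12 Å long (bond order 0.87), C1-H1 is 2.07 Å long (0.01), C3-C5 is 2.17 Å long (0.13).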